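`C1C(=O)O[C@H]([C@H]1N[C:1](=O)[C@@H:2]1[CH2:7][CH2:3][CH2:8][CH2:5][C@H:4]1[C:6](N(NC(=O)c1c2ccccc2ccn1)C(C)C)=O)O`

The ring C4-C5-C8-C3-C7-C2 is the part that moves, and that is the short answer to your question about what gives way in this molecule: `C1C(=O)O[C@H]([C@H]1N[C:1](=O)[C@@H:2]1[CH2:7][CH2:3][CH2:8][CH2:5][C@H:4]1[C:6](N(NC(=O)c1c2ccccc2ccn1)C(C)C)=O)O`. The motion is a cyclohexane ring leaving its chair. Look at the drawing with me, ring carbon by ring carbon. OrbMol v2 (a neural network potential) provided the coordinates and energies. C5, C8, C3 and C7 each hold only hydrogens, and all the substituents sit on the neighbouring ring carbons C4 and C2. C4 holds C6, an amide carbonyl carbon whose nitrogen bears an isopropyl group and a second nitrogen, and that second nitrogen is acylated by an isoquinoline carbonyl. C2 holds C1, another amide carbonyl carbon, whose nitrogen leads to a lactone ring with a hydroxyl group. The drawing leaves the shape open, and you can put that to it as questions. Do those arms point axial or equatorial from the ring? C6 on C4 is equatorial and C1 on C2 is equatorial in the starting chair. What shape does the ring reach at the end of the step? From the chair the ring goes over to a twist-boat. How far does the ring pucker along the way? The ring's puckering amplitude goes from 0.57 Å in the chair to 0.59 Å at the transition state and to 0.80 Å in the twist-boat. The potential was trained to match ωB97M-V in def2-TZVPD. Now take the last question, the one every student asks next: what does the climb from the chair cost? The scale is gas-phase electronic energy, from the first minimum, unless noted. The ring passes the transition state over a barrier of 9.9 kcal/mol in electronic energy. The barrier comes from a single initial conformer. With thermal terms included, the same climb carries a free energy barrier of 10.1 kcal/mol at 298 K (low modes treated after Grimme). The step ends 4.0 kcal/mol above its start in electronic energy. From the twist-boat the climb takes 5.9 kcal/mol in electronic energy for the reverse step. The free energy of the step at 298 K comes to 3.6 kcal/mol. This is the first leg of a ring inversion; the way on to the other chair was not computed.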